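`C=CC[N+:2](=[CH2:4])[O-:8].CN(C)[C:1]#[C:6]C`

In one molecule, N2 carries the allyl group and O8; N2 bears a formal positive charge, O8 a formal negative charge, and C4, double-bonded to N2, is a bare methylene end. In the other, C1 and C6 share a triple bond, with the dimethylamino group on C1 and a methyl group on C6. The step as drawn is `C=CC[N+:2](=[CH2:4])[O-:8].CN(C)[C:1]#[C:6]C>>C=CC[N:2]1[CH2:4][C:1](N(C)C)=[C:6](C)[O:8]1`.

The step drawn here, read from left to right, is a 1,3-dipolar cycloaddition of a nitrone to an alkyne.

Which bonds must change? C4-C1 forms and O8-C6 forms, so two new bonds close a five-membered ring of N2, C4, C1, C6 and O8 in the product. C4-N2 drops to a single bond, and C1-C6 goes from triple to double.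

How hard should this be? The forecaster reasoned that the dimethylamino group makes the alkyne a very electron-rich partner. It thought the pairing of the two ends strongly polarised. The forecaster reasoned that the nitrone carbon carries no substituent to get in the way. It expected these features to give a barrier below that of an unactivated alkyne.

What should the energy balance be? The forecaster reasoned that two new sigma bonds in place of a triple bond and a carbon-nitrogen double bond should release much energy. It expected the lost stabilisation of the nitrone and the cost of the ring to temper this. The forecaster concluded that the step should run downhill on balance.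

How high is the barrier? Unless the sentence names something else, read every energy as electronic energy at ωB97M-V/def2-TZVP on geometries from B3LYP-D3(BJ)/def2-SVP in the gas phase and every barrier as measured from the complex of the two partners. The saddle point stands at a 19.2 kcal/mol barrier at ωB97M-V/def2-TZVP//B3LYP-D3(BJ)/def2-SVP in the gas phase, in electronic energy, above the complex of the two partners. On that height, the blind forecast of 13.0 kcal/mol for the barrier in electronic energy above the complex of the two partners at ωB97M-V/def2-TZVP//B3LYP-D3(BJ)/def2-SVP in the gas phase proved 6.2 kcal/mol too low.

What do the vibrations do to it? Zero-point energy brings a 19.6 kcal/mol barrier at ωB97M-V/def2-TZVP//B3LYP-D3(BJ)/def2-SVP in the gas phase, in electronic energy with zero-point energy, above the complex of the two partners. Enthalpy comes to an 18.5 kcal/mol barrier at ωB97M-V/def2-TZVP//B3LYP-D3(BJ)/def2-SVP in the gas phase, in enthalpy, above the complex of the two partners.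

And in free energy? With harmonic vibrations, the step shows a 22.2 kcal/mol barrier at ωB97M-V/def2-TZVP//B3LYP-D3(BJ)/def2-SVP in the gas phase, in free energy (harmonic, 1 atm), above the complex of the two partners. The treatment of low modes after Grimme gives each vibration an entropy between that of a harmonic oscillator and that of a free rotor, closer to the rotor the softer the vibration, while zero-point energy and enthalpy stay harmonic. That treatment yields a 21.3 kcal/mol barrier at ωB97M-V/def2-TZVP//B3LYP-D3(BJ)/def2-SVP in the gas phase, in free energy (low modes after Grimme, 1 atm), above the complex of the two partners.

The standard state comes next. The harmonic treatment now gives a 22.2 kcal/mol barrier at ωB97M-V/def2-TZVP//B3LYP-D3(BJ)/def2-SVP in the gas phase, in free energy (harmonic, 1 M), above the complex of the two partners. The low-mode treatment gives a 21.3 kcal/mol barrier at ωB97M-V/def2-TZVP//B3LYP-D3(BJ)/def2-SVP in the gas phase, in free energy (low modes after Grimme, 1 M), above the complex of the two partners.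

Where does the step lead? The path ends with a reaction energy of -45.9 kcal/mol at ωB97M-V/def2-TZVP//B3LYP-D3(BJ)/def2-SVP in the gas phase, in electronic energy, between the minima at the two ends of the path. The same two minima also give a reaction energy of -41.1 kcal/mol at B3LYP-D3(BJ)/def2-SVP in the gas phase, in electronic energy, between the minima at the two ends of the path. The blind forecast of -42.0 kcal/mol for the reaction energy in electronic energy between the minima at the two ends of the path at ωB97M-V/def2-TZVP//B3LYP-D3(BJ)/def2-SVP in the gas phase proved 3.9 kcal/mol too high.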